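How high is the barrier of this step, and how far does the number differ from one level of theory to another?

Start with the structures as drawn, `COC(=O)[c:8]1c(=O)o[cH:6][cH:7][cH:1]1.F[CH:3]=[CH2:9]>>COC(=O)[C@@:8]12C(=O)O[C@@H:6]([CH:7]=[CH:1]1)[CH2:9][C@H:3]2F`: C8 carries the ester group and is bonded to the ring carbonyl carbon, C6 is bonded to the ring oxygen and carries a hydrogen, C3 carries the fluorine, and C9 is the methylene end of the other molecule. Two bonds form, C8-C3 and C6-C9. C3-C9 drops to a single bond, C8-C1 and C7-C6 each drop to a single bond, and C1-C7 rises to a double bond.

The step drawn here, read from left to right, is a Diels-Alder reaction of a 2-pyrone with an alkene.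

The saddle point and the minima on both sides were optimised at B3LYP-D3(BJ)/def2-SVP, and every other level here is a single point on those geometries. Two questions are open: how high does the saddle point stand at the geometry's own level, and what does each other level give for it?

What follows is electronic energy at B3LYP-D3(BJ)/def2-SVP in the gas phase wherever nothing else is named, with each barrier counted from the separated molecules. The calculation finds a barrier of 14.6 kcal/mol above the separated molecules, in electronic energy at B3LYP-D3(BJ)/def2-SVP in the gas phase. For the whole step, it arrives at a reaction energy between the separate, relaxed molecules of the two sides, in electronic energy at B3LYP-D3(BJ)/def2-SVP in the gas phase that comes to -27.4 kcal/mol.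

Now keep the functional of that level and change the basis set. What does B3LYP-D3(BJ)/6-31G(d) give? The saddle point has a barrier of 14.9 kcal/mol above the separated molecules, in electronic energy at B3LYP-D3(BJ)/6-31G(d)//B3LYP-D3(BJ)/def2-SVP in the gas phase. The two sides of the step show a reaction energy between the separate, relaxed molecules of the two sides, in electronic energy at B3LYP-D3(BJ)/6-31G(d)//B3LYP-D3(BJ)/def2-SVP in the gas phase that comes to -27.1 kcal/mol. In this case, going from B3LYP-D3(BJ)/def2-SVP to B3LYP-D3(BJ)/6-31G(d)//B3LYP-D3(BJ)/def2-SVP, in electronic energy in the gas phase, moves the barrier, counted from the separated molecules, by 0.3 kcal/mol, which counts as about the same.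

Keep that basis set and leave off the dispersion term. What does B3LYP/6-31G(d) give? Here the saddle point carries a barrier of 23.8 kcal/mol above the separated molecules, in electronic energy at B3LYP/6-31G(d)//B3LYP-D3(BJ)/def2-SVP in the gas phase. The two sides show a reaction energy between the separate, relaxed molecules of the two sides, in electronic energy at B3LYP/6-31G(d)//B3LYP-D3(BJ)/def2-SVP in the gas phase that comes to -19.1 kcal/mol. For this pair, going from B3LYP-D3(BJ)/def2-SVP to B3LYP/6-31G(d)//B3LYP-D3(BJ)/def2-SVP, in electronic energy in the gas phase, raises the barrier, counted from the separated molecules, by 9.2 kcal/mol.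

Other functionals come next, each with its own question. What does PBE0-D3(BJ)/def2-TZVP give? The saddle point has a barrier of 15.6 kcal/mol above the separated molecules, in electronic energy at PBE0-D3(BJ)/def2-TZVP//B3LYP-D3(BJ)/def2-SVP in the gas phase. The step shows a reaction energy between the separate, relaxed molecules of the two sides, in electronic energy at PBE0-D3(BJ)/def2-TZVP//B3LYP-D3(BJ)/def2-SVP in the gas phase that comes to -31.4 kcal/mol. Here, going from B3LYP-D3(BJ)/def2-SVP to PBE0-D3(BJ)/def2-TZVP//B3LYP-D3(BJ)/def2-SVP, in electronic energy in the gas phase, moves the barrier, counted from the separated molecules, by 1.0 kcal/mol, which counts as about the same.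

And ωB97M-V/def2-TZVP? The saddle point carries a barrier of 19.2 kcal/mol above the separated molecules, in electronic energy at ωB97M-V/def2-TZVP//B3LYP-D3(BJ)/def2-SVP in the gas phase. The step shows a reaction energy between the separate, relaxed molecules of the two sides, in electronic energy at ωB97M-V/def2-TZVP//B3LYP-D3(BJ)/def2-SVP in the gas phase that comes to -32.6 kcal/mol. In this case, going from B3LYP-D3(BJ)/def2-SVP to ωB97M-V/def2-TZVP//B3LYP-D3(BJ)/def2-SVP, in electronic energy in the gas phase, raises the barrier, counted from the separated molecules, by 4.6 kcal/mol.

One level remains, ωB97X-D/6-311+G(d,p). The saddle point has a barrier of 20.1 kcal/mol above the separated molecules, in electronic energy at ωB97X-D/6-311+G(d,p)//B3LYP-D3(BJ)/def2-SVP in the gas phase. The step shows a reaction energy between the separate, relaxed molecules of the two sides, in electronic energy at ωB97X-D/6-311+G(d,p)//B3LYP-D3(BJ)/def2-SVP in the gas phase that comes to -31.3 kcal/mol. Finally, going from B3LYP-D3(BJ)/def2-SVP to ωB97X-D/6-311+G(d,p)//B3LYP-D3(BJ)/def2-SVP, in electronic energy in the gas phase, raises the barrier, counted from the separated molecules, by 5.5 kcal/mol.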